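Question: for the rearrangement `C[Si](C)(C)C/[CH:7]=[CH:2]/[CH2:9][O:1][CH:3]=[CH2:6]>>C[Si](C)(C)C[C@H:7]([CH2:6][CH:3]=[O:1])[CH:2]=[CH2:9]`, how high is the barrier, and which numbers can that phrase stand for?

Read the structures as drawn. O1 links the vinyl group C3, C6 to the allylic methylene C9. C9 is bonded to C2, and C2 is doubly bonded to C7, which carries a methylene bearing the trimethylsilyl group. C6-C7 forms and O1-C9 breaks. C3-O1 rises to a double bond and C9-C2 rises to a double bond. C6-C3 drops to a single bond and C2-C7 drops to a single bond. The reacting atoms form a ring of six atoms at the transition state, in a chair shape. The product `C=C[C@@H](CC=O)C[Si](C)(C)C` is an aldehyde with a terminal vinyl group.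

The forecaster reasoned that the silicon-bearing group on C7 should donate weakly to the allyl part and should ease the climb a little against an unsubstituted case. It thought that the group would cost little in the chair. For the reaction energy, the forecaster argued that the new carbonyl group should release much energy, and it reasoned that trading an internal alkene for a terminal one would take some of that back.

For the numbers, energies are given in electronic energy at ωB97M-V/def2-TZVP//B3LYP-D3(BJ)/def2-SVP in the gas phase, unless something else is named, and a barrier is counted from the reactant at its lowest located minimum. The saddle point then stands at a barrier in electronic energy above the reactant at its lowest located minimum at ωB97M-V/def2-TZVP//B3LYP-D3(BJ)/def2-SVP in the gas phase that comes to 32.7 kcal/mol. On the height of this climb: the blind forecast of 27.0 kcal/mol for the barrier in electronic energy above the reactant at its lowest located minimum at ωB97M-V/def2-TZVP//B3LYP-D3(BJ)/def2-SVP in the gas phase lies 5.7 kcal/mol under the calculated value. The two sides are separated by a reaction energy of -13.5 kcal/mol in electronic energy between the separate, relaxed molecules of the two sides at ωB97M-V/def2-TZVP//B3LYP-D3(BJ)/def2-SVP in the gas phase. The blind forecast of -18.0 kcal/mol for the reaction energy in electronic energy between the separate, relaxed molecules of the two sides at ωB97M-V/def2-TZVP//B3LYP-D3(BJ)/def2-SVP in the gas phase lies 4.5 kcal/mol under the calculated value.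

Now the kind of energy. Zero-point energy is the vibrational energy that a molecule keeps even in its lowest vibrational state. With it the calculation finds a barrier in electronic energy with zero-point energy above the reactant at its lowest located minimum at ωB97M-V/def2-TZVP//B3LYP-D3(BJ)/def2-SVP in the gas phase that comes to 31.3 kcal/mol. Next comes a barrier in enthalpy above the reactant at its lowest located minimum at ωB97M-V/def2-TZVP//B3LYP-D3(BJ)/def2-SVP in the gas phase that comes to 30.9 kcal/mol. The harmonic treatment leads to a barrier in free energy (harmonic, 1 atm) above the reactant at its lowest located minimum at ωB97M-V/def2-TZVP//B3LYP-D3(BJ)/def2-SVP in the gas phase that comes to 32.7 kcal/mol. Treating the low modes differently yields a barrier in free energy (low modes after Grimme, 1 atm) above the reactant at its lowest located minimum at ωB97M-V/def2-TZVP//B3LYP-D3(BJ)/def2-SVP in the gas phase that comes to 32.1 kcal/mol. At the other standard state the same treatment has a barrier in free energy (low modes after Grimme, 1 M) above the reactant at its lowest located minimum at ωB97M-V/def2-TZVP//B3LYP-D3(BJ)/def2-SVP in the gas phase that comes to 32.1 kcal/mol.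

Now the level of theory: keeping the structures of the saddle point and of the minima on both sides as B3LYP-D3(BJ)/def2-SVP gave them, the barrier in electronic energy above the reactant at its lowest located minimum in the gas phase is 27.4 kcal/mol at B3LYP-D3(BJ)/def2-SVP, 29.3 kcal/mol at B3LYP/6-31G(d), 33.4 kcal/mol at M06-2X/6-31G(d), 30.4 kcal/mol at PBE0-D3(BJ)/def2-SVP and 32.7 kcal/mol at ωB97M-V/def2-TZVP. Against the geometry's own level, set against B3LYP-D3(BJ)/def2-SVP, M06-2X/6-31G(d)//B3LYP-D3(BJ)/def2-SVP raises the barrier, counted from the reactant at its lowest located minimum, by 6.0 kcal/mol, both in electronic energy in the gas phase. Likewise, set against B3LYP-D3(BJ)/def2-SVP, PBE0-D3(BJ)/def2-SVP//B3LYP-D3(BJ)/def2-SVP raises the barrier, counted from the reactant at its lowest located minimum, by 3.0 kcal/mol, both in electronic energy in the gas phase.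

The media come at the end. For acetonitrile, going from the gas phase to the SMD (solvation model based on density) continuum model of acetonitrile at B3LYP-D3(BJ)/def2-SVP, in electronic energy, lowers the barrier, counted from the reactant at its lowest located minimum, by 1.5 kcal/mol. For toluene, going from the gas phase to the SMD (solvation model based on density) continuum model of toluene at B3LYP-D3(BJ)/def2-SVP, in electronic energy, moves the barrier, counted from the reactant at its lowest located minimum, by 0.9 kcal/mol, which counts as about the same.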